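`C1C[C:2]([CH3:1])([N+:5](=[O:6])[O-:8])C1`

Which bonds must be made and broken among H1, O8, C1, C2 and N5 in `C1C[C:2]([CH3:1])([N+:5](=[O:6])[O-:8])C1>>C1C[C:2](=[CH2:1])C1.[N:5](=[O:6])[OH:8]`?

As drawn, from left to right, this step is a five-centre loss of nitrous acid from a nitroalkane.

H1-O8 forms, while H1-C1 and C2-N5 break.

What do the reacting atoms carry in the reactant? In `[CH3:1][C:2]1([N+:5](=[O:6])[O-:8])CCC1`, C2 is a carbon of a four-membered ring and bears two groups beyond its two ring neighbours: the methyl carbon C1, which holds H1, and the nitro nitrogen N5. N5 carries a formal positive charge, a double bond to O6 and a single bond to O8, and O8 carries a formal negative charge.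

What is new in the products? C1-C2 rises to a double bond, and in `[CH2:1]=[C:2]1CCC1` C2 bears C1 as a methylene end. In `[O:6]=[N:5][OH:8]`, nitrous acid, O8 now bears the former H1, and N5 and O8 are neutral.

Both barriers count from the reactant at its lowest located minimum, at B3LYP-D3(BJ)/def2-SVP in the gas phase, with geometries and harmonic frequencies of that level; in this class one molecule passes through the saddle point. A barrier with zero-point energy is the electronic barrier plus the change in the energy that vibrations retain at absolute zero.

On this step a correction of -5.1 kcal/mol links the electronic barrier, 45.0 kcal/mol, to the barrier with zero-point energy, 39.9 kcal/mol. With 94 of the class's steps counted the median correction is -5.3 kcal/mol; four in five range from -5.5 kcal/mol to -4.9 kcal/mol; the step told here lies inside that range.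

An estimate for a further step of the class: its electronic barrier with 5.3 kcal/mol taken off, give or take 0.4 kcal/mol; at least four counted steps in five bear that out. Here: 45.0 kcal/mol less 5.3 kcal/mol leaves 39.7 kcal/mol, against 39.9 kcal/mol computed: 0.2 kcal/mol apart, inside the margin.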